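Start with the drawing, because both paths begin from the same two molecules, `O=C1CC[N+:3](=[CH2:5])[N-:2]1` and `CC(C)C[C:4]#[CH:1]`. The ring molecule has a positive N3 bonded to a negative N2, a methylene carbon C5 double-bonded to N3, and a carbonyl group joined to N2. The alkyne has a hydrogen on C1 and the isobutyl group on C4. Whichever way the two pieces meet, N2 and C5 each bond to one end of the triple bond. C5-N3 drops to a single bond, and C1-C4, triple in the alkyne, is drawn double in the product. Each product is a pair of five-membered rings sharing the nitrogen-nitrogen bond, and the two products are isomers.

The fork lies in which way round the alkyne goes on. The substituted carbon at carbon path is drawn `O=C1CC[N+:3](=[CH2:5])[N-:2]1.CC(C)C[C:4]#[CH:1]>>CC(C)C[C:4]1=[CH:1][N:2]2C(=O)CC[N:3]2[CH2:5]1`. Here two bonds form, C5-C4 and N2-C1, and the isobutyl-bearing carbon ends up joined to the methylene carbon. The carbon with the hydrogen sits on the nitrogen that carries the carbonyl. The substituted carbon at nitrogen path is drawn `O=C1CC[N+:3](=[CH2:5])[N-:2]1.CC(C)C[C:4]#[CH:1]>>CC(C)C[C:4]1=[CH:1][CH2:5][N:3]2CCC(=O)[N:2]21`. Here the two bonds that form are C5-C1 and N2-C4, and the isobutyl-bearing carbon sits on that same nitrogen.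

That leaves three things to settle for anyone planning this reaction. How far have the new bonds come at each transition state? How high is each barrier? Which orientation does the calculation favour?

For the bonds, the yardstick needs stating: bond orders are Wiberg bond orders in the IAO basis, at B3LYP-D3(BJ)/def2-SVP. Take the substituted carbon at carbon path to begin with. C5-C4 has covered 33% of the way to its product bond order at the transition state of the substituted carbon at carbon path, and N2-C1 has covered 25% of the way to its product bond order. Now the other orientation. C5-C1 has covered 36% of the way to its product bond order at the transition state of the substituted carbon at nitrogen path, and N2-C4 has covered 18% of the way to its product bond order.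

Next come the barriers. Unless something else is named, barriers are counted from the separated molecules and given in electronic energy, in the gas phase, at ωB97M-V/def2-TZVP//B3LYP-D3(BJ)/def2-SVP. Going from the substituted carbon at nitrogen path to the substituted carbon at carbon path raises the barrier in electronic energy above the separated molecules at ωB97M-V/def2-TZVP//B3LYP-D3(BJ)/def2-SVP in the gas phase by 3.2 kcal/mol, from 8.1 kcal/mol to 11.3 kcal/mol. With both barriers in hand, the substituted carbon at nitrogen path is favoured over the substituted carbon at carbon path, of the paths computed.

What separates the two transition states? A good place to begin is how far along each one stands overall. The transition state is early in both paths, and the mean share of their change in bond order that the two forming bonds have made at the transition state of the substituted carbon at nitrogen path, 27%, and that at the transition state of the substituted carbon at carbon path, 29%, are about the same.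

How evenly do the two new bonds move on each path? The synchronicity at the transition state of the substituted carbon at nitrogen path, 0.67, is smaller than that at the transition state of the substituted carbon at carbon path, 0.87. The bond-by-bond picture for the isobutyl-on-nitrogen orientation reads plainly enough: at the transition state of the substituted carbon at nitrogen path, N2-C4 is less advanced than C5-C1.

What about the two isomeric products themselves? The reaction energy in electronic energy between the separate, relaxed molecules of the two sides at ωB97M-V/def2-TZVP//B3LYP-D3(BJ)/def2-SVP in the gas phase on the substituted carbon at nitrogen path, -60.8 kcal/mol, is lower than that on the substituted carbon at carbon path, -58.0 kcal/mol.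

One comparison of the barriers remains, taken at the method used for the geometries. The barrier in electronic energy above the separated molecules at B3LYP-D3(BJ)/def2-SVP in the gas phase on the substituted carbon at carbon path, 7.3 kcal/mol, is higher than that on the substituted carbon at nitrogen path, 2.7 kcal/mol.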